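`C[C:8]([CH3:6])=[C:5](C)/[CH:7]=[N:2]/CC#N`

C6 is a methyl carbon on C8, and C8 bears a second methyl group; C5 bears a methyl group of its own and is joined to C7, which carries one hydrogen, while N2 carries the cyanomethyl group. The reaction as drawn is `C[C:8]([CH3:6])=[C:5](C)/[CH:7]=[N:2]/CC#N>>C[C:8](=[CH2:6])/[C:5](C)=[CH:7]\[NH:2]CC#N`. As drawn, from left to right, this step is a [1,5] sigmatropic shift of hydrogen from a methyl group, cis to the imine carbon and facing the lone pair of nitrogen, to the nitrogen of a 1-azadiene, giving a dienamine. The chain between the two termini runs C6, C8, C5, C7, N2. H6-N2 forms and H6-C6 breaks. In the drawing, C6-C8 gains double-bond character and C5-C7 rises to a double bond, while C8-C5 and C7-N2 each drop to a single bond.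

From these structures the forecaster reasoned that H6 would bridge the two termini in a single transition state, with no intermediate on the way. The forecaster expected the barrier to depend on the distance that H6 would have to cross between termini lying apart in the reactant. Nitrogen as the accepting terminus should trim that barrier a little. The cyanomethyl group was thought to weaken the basicity of nitrogen and to destabilise the product relative to the imine. The product should therefore lie somewhat above the reactant, which would push the transition state toward the product side and make it late. The forecaster expected H6-C6 to be largely broken before H6-N2 was well formed.

For all that comes next, the level is B3LYP-D3(BJ)/def2-SVP in the gas phase, the energies are given in electronic energy and a barrier is counted from the minimum at the reactant end of the path, unless something else is named. Likewise, by bond order is meant the Wiberg bond order in the IAO basis, by charge the IAO charge. Concerning the overall course of the step, the blind forecast that the path would run in one stage holds: the path runs in one stage.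

The bonds to look at are those of H6, to C6 and to N2: once 26% of the stretch of the path in which the bonds change lies behind, the electronic energy at B3LYP-D3(BJ)/def2-SVP in the gas phase has come to 18.4 kcal/mol above the minimum at the reactant end of the path; H6-N2 measures 1.58 Å (bond order 0.18), H6-C6 measures 1.16 Å (0.73). Where does the transition state lie? 42% of the stretch of the path in which the bonds change lies before the transition state. How high does it stand? The calculation gives a barrier of 28.7 kcal/mol at ωB97M-V/def2-TZVP//B3LYP-D3(BJ)/def2-SVP in the gas phase, in electronic energy, above the minimum at the reactant end of the path. Beside it stands a barrier of 24.8 kcal/mol at B3LYP-D3(BJ)/def2-SVP in the gas phase, in electronic energy, above the minimum at the reactant end of the path. The blind forecast of 33.0 kcal/mol for the barrier in electronic energy above the minimum at the reactant end of the path at B3LYP-D3(BJ)/def2-SVP in the gas phase was 8.2 kcal/mol too high. As for the character of this saddle point, the blind forecast that the transition state would be late does not hold: at the transition state the two forming and breaking bonds stand, on average, at 51% of their change in bond order; under 40% counts as early and over 60% as late, so it is central; the per cent of the stretch measures something else, the place on the way.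

In which sequence do H6-C6 and H6-N2 change? The blind forecast that H6-C6 would change before H6-N2 along the path stays open: the calculation does not settle it. On the stretch itself, H6-C6 is half changed at 41% of the stretch of the path in which the bonds change, and H6-N2 is half changed at 43% of that stretch.

Once again H6-N2 and H6-C6 are the bonds to look at: once 98% of the stretch of the path in which the bonds change lies behind, the electronic energy at B3LYP-D3(BJ)/def2-SVP in the gas phase has come to 8.8 kcal/mol above the minimum at the reactant end of the path; H6-N2 measures 1.02 Å (bond order 0.83), H6-C6 measures 1.93 Å (0.06). The path goes on beyond the point at 98% of that stretch: the energy there is still 6.6 kcal/mol above the minimum at the product end of the path. The step comes with a reaction energy of 2.2 kcal/mol at B3LYP-D3(BJ)/def2-SVP in the gas phase, in electronic energy, between the minima at the two ends of the path.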